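`CN1[CH2:3][C:5](C(F)F)=[C:6](C)[CH2:9]1>>Cn1[cH:3][c:5](C(F)F)[c:6](C)[cH:9]1.[H][H]`

`CN1[CH2:3][C:5](c2ccc([N+](=O)[O-])cc2)=[C:6](C)[CH2:9]1>>Cn1[cH:3][c:5](-c2ccc([N+](=O)[O-])cc2)[c:6](C)[cH:9]1.[H][H]`

The two reactions drawn here belong to one class: read from left to right, each is a loss of dihydrogen from a five-membered ring (a 1,4-elimination across the ring).

Both the difluoromethyl member and the 4-nitrophenyl member start from one ring skeleton: a five-membered ring made of the nitrogen, C3, C5, C6 and C9. The nitrogen carries a methyl group and stands between C3 and C9, each a ring carbon with two hydrogens. C5 and C6 are joined by the ring's double bond, and C6 carries a methyl group. In both reactions H3 and H9 leave the ring as one molecule. The bond H3-H9 forms, and the bonds H3-C3 and C9-H9 break. Around the ring, C3-C5 rises to a double bond, C6-C9 rises to a double bond, and C5-C6 drops to a single bond. C3 and C9 each keep one hydrogen. The one group that is changed sits on C5. In the difluoromethyl member it is a carbon bearing two fluorines and one hydrogen; in the 4-nitrophenyl member it is a benzene ring joined to C5 through one ring carbon, with a nitro group on the opposite ring carbon. C5 is next to C3, which gives up H3, and two bonds from C9, which gives up H9. Each member gives dihydrogen and a pyrrole that keeps the methyl group on nitrogen, the methyl group on C6 and the changed group on C5.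

The kind of energy and the medium stay the same throughout: electronic energy, in the gas phase; the energies at both levels rest on the geometries optimised at B3LYP-D3(BJ)/def2-SVP; a gap is called only where it is larger than 1.0 kcal/mol; the two barriers have the same kind of zero: the reactant at its lowest located minimum.

The difluoromethyl member's barrier stands at 50.2 kcal/mol and the 4-nitrophenyl member's at 48.7 kcal/mol at M06-2X/def2-TZVP, a gap of 1.5 kcal/mol with the 4-nitrophenyl member as the lower.

The barriers at ωB97M-V/def2-TZVP are 49.3 kcal/mol for the difluoromethyl member and 47.9 kcal/mol for the 4-nitrophenyl member: the 4-nitrophenyl member has the lower barrier, by 1.4 kcal/mol.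

The barriers move by -0.9 kcal/mol for the difluoromethyl member and by -0.8 kcal/mol for the 4-nitrophenyl member between M06-2X/def2-TZVP and ωB97M-V/def2-TZVP; with its sign, as the 4-nitrophenyl member's barrier less the difluoromethyl member's, the gap reads -1.5 kcal/mol and then -1.4 kcal/mol: a move of 0.1 kcal/mol.

For the 213 pairs counted in this class, which 178 reactions make up, 1.1 kcal/mol is the median size of a barrier's move and 0.1 kcal/mol that of a gap's; eight of ten gaps move by 0.2 kcal/mol or less; where the gap is called at M06-2X/def2-TZVP, in 75 pairs, the order holds at ωB97M-V/def2-TZVP in 65, turns in none and is too close to call in 10; this pair is one of those counted.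

For a further pair of this class, the estimate of the gap at ωB97M-V/def2-TZVP is the gap at M06-2X/def2-TZVP, to within 0.2 kcal/mol in eight cases of ten; a barrier by itself moves by 1.1 kcal/mol in the median, at least twice as far as a gap (0.1 kcal/mol); these numbers are on the change of level alone, not on how true either level is.

This pair's gap moves by 0.1 kcal/mol, within the allowance of 0.2 kcal/mol; the 4-nitrophenyl member has the lower barrier at M06-2X/def2-TZVP and at ωB97M-V/def2-TZVP alike: the order holds.

How often such an estimate holds was counted on some computed cases of the class; for further cases it may hold less often.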